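`Cl[C:1]1=[CH:4]C[CH:6]=[CH:5]1.Fc1cccc([CH:3]=[O:7])c1`

Six atoms form the ring in which the bonds change, C4, C1, C5, C6, O7 and C3, and the drawing carries their labels: `Cl[C:1]1=[CH:4]C[CH:6]=[CH:5]1.Fc1cccc([CH:3]=[O:7])c1>>Fc1cccc([C@@H:3]2[C@@H:4]3C[C@@H:6]([CH:5]=[C:1]3Cl)[O:7]2)c1`. As drawn, from left to right, this step is a hetero-Diels-Alder reaction of a diene with a heterodienophile. Partner A is `Cl[C:1]1=[CH:4]C[CH:6]=[CH:5]1`, which bears C1, C4, C5 and C6, and partner B is `[O:7]=[CH:3]c1cccc(F)c1`, which bears C3 and O7.

Partner A is a five-membered ring. C4-C1 and C5-C6 are its double bonds, C1-C5 is the single bond between them, and a methylene group joins C4 to C6. Chlorine sits on C1, inside the six-atom ring. Partner B brings the carbon-oxygen double bond C3-O7, and C3 carries a hydrogen and a benzene ring with a fluorine on it.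

Reading the two sides of the drawing, C4-C3 and C6-O7 are the two new bonds. C4-C1, C5-C6 and C3-O7 each drop to a single bond, and C1-C5 rises to a double bond. That leaves the chlorine on a double bond in the product. So what do we want to know? How long are the new bonds at the saddle point, and which of them has come further? Which partner gives electrons? What does it cost to bend each partner into shape, how high is the barrier, and where does the step end?

The saddle point has 1.97 Å for C4-C3 and 2.04 Å for C6-O7 at the transition state. For comparison, the finished ring has a C4-C3 distance of 1.57 Å at the product end of the path and a C6-O7 distance of 1.46 Å. To put the progress of each bond on a scale: the charges are IAO charges and the bond orders are of Wiberg's kind, in the IAO basis, at B3LYP-D3(BJ)/def2-SVP. The bond order of C4-C3 at the transition state, 0.51, is larger than that of C6-O7, 0.36. C4-C3 has made 54% of its change in bond order at the transition state, and C6-O7 has made 39% of its change in bond order. C4-C3 is further along than C6-O7 at the transition state. Along the old carbon frame, the transition state shows a bond order of 1.43 for C1-C5 at the transition state, a bond order of 1.28 for C4-C1 and a bond order of 1.39 for C5-C6. The two forming bonds have made 47% of their change in bond order on average, and the saddle point is central. The path runs in one stage, and the saddle point has a single imaginary frequency of 536i cm-1.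

Now the electrons. The gap from the HOMO of partner A to the LUMO of partner B at B3LYP-D3(BJ)/def2-SVP, 4.1 eV, is smaller than the gap from the HOMO of partner B to the LUMO of partner A at B3LYP-D3(BJ)/def2-SVP, 6.4 eV. Partner B shows C3 with a charge of 0.26 e at the reactant end of the path, and then C3 with a charge of 0.14 e at the transition state. Its oxygen shows O7 with a charge of -0.40 e at the reactant end of the path, and then O7 with a charge of -0.48 e at the transition state.

On to the energies: unless the sentence names something else, read every energy as electronic energy at ωB97M-V/def2-TZVP on geometries from B3LYP-D3(BJ)/def2-SVP in the gas phase and every barrier as measured from the separated molecules. The transition state computed for this step is the exo one. Bending comes at a price for both molecules, and the electronic distortion energy of partner A at B3LYP-D3(BJ)/def2-SVP in the gas phase, 24.0 kcal/mol, is larger than that of partner B, 15.8 kcal/mol. The 24.0 kcal/mol of electronic energy to distort partner A, the 15.8 kcal/mol of electronic energy to distort partner B and the electronic interaction energy of -23.3 kcal/mol between them add up to the barrier of 16.5 kcal/mol in electronic energy above the separated molecules at B3LYP-D3(BJ)/def2-SVP in the gas phase. For the height of the barrier, one set of structures, the saddle point and the minima on both sides as optimised at B3LYP-D3(BJ)/def2-SVP, gives a barrier in electronic energy above the separated molecules in the gas phase of 16.5 kcal/mol at B3LYP-D3(BJ)/def2-SVP, 24.4 kcal/mol at B3LYP/6-31G(d), 15.9 kcal/mol at PBE0-D3(BJ)/def2-TZVP, 22.3 kcal/mol at ωB97X-D/def2-TZVP and 19.6 kcal/mol at ωB97M-V/def2-TZVP. The step ends at a reaction energy of -10.7 kcal/mol at ωB97M-V/def2-TZVP//B3LYP-D3(BJ)/def2-SVP in the gas phase, in electronic energy, between the separate, relaxed molecules of the two sides.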